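`CC(=O)[C:3](C)=[N+:8]=[N-:6].CC(C)[C:1]#[C:4]C`

Notes to self, diazo plus alkyne. C3 is the carbon end of the diazo unit, and it bears a methyl group and an acetyl group. N8 is the central nitrogen and N6 the terminal one. On the alkyne, C1 bears an isopropyl group and C4 a methyl group. The reaction as drawn:

`CC(=O)[C:3](C)=[N+:8]=[N-:6].CC(C)[C:1]#[C:4]C>>CC(=O)[C@@:3]1(C)[N:8]=[N:6][C:1](C(C)C)=[C:4]1C`

C3-C4 and N6-C1 form, C3-N8 drops to a single bond, and C1-C4 drops from a triple to a double bond. The product ring has five atoms: C3, N8, N6, C1 and C4.

The step drawn here, read from left to right, is a 1,3-dipolar cycloaddition of a diazo compound to an alkyne.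

The forecaster reasoned that the acetyl group should draw electron density from the dipole and steady the diazo compound. It expected a barrier above that of an unsubstituted diazo dipole adding to an alkyne. The forecaster argued that the bonds gained should make the step strongly downhill. The forecaster expected the quaternary ring carbon and the eclipsing contacts of the product to take back some of that gain.

Now the height of the climb.

Unless something else is named, barriers are counted from the separated molecules and given in electronic energy, in the gas phase, at ωB97M-V/def2-TZVP//B3LYP-D3(BJ)/def2-SVP.

The calculation arrives at a 17.8 kcal/mol barrier at ωB97M-V/def2-TZVP//B3LYP-D3(BJ)/def2-SVP in the gas phase, in electronic energy, above the separated molecules. For this same quantity, the blind forecast of 23.0 kcal/mol for the barrier in electronic energy above the separated molecules at ωB97M-V/def2-TZVP//B3LYP-D3(BJ)/def2-SVP in the gas phase proved 5.2 kcal/mol too high.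

Next, the kind of energy. Adding zero-point energy gives an 18.9 kcal/mol barrier at ωB97M-V/def2-TZVP//B3LYP-D3(BJ)/def2-SVP in the gas phase, in electronic energy with zero-point energy, above the separated molecules.

The enthalpy of activation is the heat content of the saddle point minus that of the starting point: electronic energy plus zero-point and thermal energy plus the pressure-volume term.

For that kind of energy the step has an 18.2 kcal/mol barrier at ωB97M-V/def2-TZVP//B3LYP-D3(BJ)/def2-SVP in the gas phase, in enthalpy, above the separated molecules. Going over to free energy, the harmonic treatment yields a 33.3 kcal/mol barrier at ωB97M-V/def2-TZVP//B3LYP-D3(BJ)/def2-SVP in the gas phase, in free energy (harmonic, 1 atm), above the separated molecules. Handling the low modes differently yields a 33.3 kcal/mol barrier at ωB97M-V/def2-TZVP//B3LYP-D3(BJ)/def2-SVP in the gas phase, in free energy (low modes after Grimme, 1 atm), above the separated molecules. A change of standard state then gives a 31.4 kcal/mol barrier at ωB97M-V/def2-TZVP//B3LYP-D3(BJ)/def2-SVP in the gas phase, in free energy (low modes after Grimme, 1 M), above the separated molecules.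

So far the count has started from the separated molecules. The other starting point is the complex, the minimum at the reactant end of the path. Counted from there, the saddle point stands at a 23.9 kcal/mol barrier at ωB97M-V/def2-TZVP//B3LYP-D3(BJ)/def2-SVP in the gas phase, in electronic energy, above the complex of the two partners. With the low modes treated after Grimme, the same zero gives a 26.0 kcal/mol barrier at ωB97M-V/def2-TZVP//B3LYP-D3(BJ)/def2-SVP in the gas phase, in free energy (low modes after Grimme, 1 atm), above the complex of the two partners.

Counted from the complex of the two partners the barrier in electronic energy at B3LYP-D3(BJ)/def2-SVP in the gas phase is 8.0 kcal/mol higher than counted from the separated molecules. Keep basis-set superposition in mind: with a double-zeta basis, partners that sit close use each other's basis functions, so the complex and the saddle point both come out a few kcal/mol too low relative to the separated molecules.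

Now where the step leads.

The geometry level has a reaction energy of -37.4 kcal/mol at B3LYP-D3(BJ)/def2-SVP in the gas phase, in electronic energy, between the minima at the two ends of the path.

The path ends with a reaction energy of -42.9 kcal/mol at ωB97M-V/def2-TZVP//B3LYP-D3(BJ)/def2-SVP in the gas phase, in electronic energy, between the minima at the two ends of the path.

The two sides show a reaction energy of -50.9 kcal/mol at ωB97M-V/def2-TZVP//B3LYP-D3(BJ)/def2-SVP in the gas phase, in electronic energy, between the separate, relaxed molecules of the two sides.

The blind forecast of -33.0 kcal/mol for the reaction energy in electronic energy between the separate, relaxed molecules of the two sides at ωB97M-V/def2-TZVP//B3LYP-D3(BJ)/def2-SVP in the gas phase proved 17.9 kcal/mol too high.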